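Question: how does `CCCC(N)(O)C=O` close to `CC1CC(N)(O)C1O`, where on the path does the transition state lie, and how high is the barrier?

Read the reaction as drawn: `C[CH2:1]CC(N)(O)[CH:4]=[O:7]>>C[CH:1]1CC(N)(O)[CH:4]1[OH:7]`. C1 is a methylene carbon of the chain. It carries a methyl group on one side, a further methylene group on the other, and the hydrogen H1. C4 is the carbon of the aldehyde group and O7 is its oxygen. Next to C4 stands a quaternary carbon that bears an amino group and a hydroxyl group, and this carbon is linked through the chain methylene to C1. Joining C1 to C4 therefore gives a carbon ring of four members in the product. The changes are these: C1-C4 forms, O7-H1 forms, C1-H1 breaks, and C4-O7 drops to a single bond. The reacting atoms C1, C4, O7 and H1 make up a ring of four atoms at the transition state.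

From the structures alone, what would one expect? The forecaster reasoned that nothing on C1 helps the hydrogen to leave, so that the bond to H1 would cost close to its whole strength. It thought that the amino and hydroxyl groups beside the aldehyde would make O7 a somewhat readier taker of hydrogen but would not ease the ring closure. The barrier was therefore expected to lie beyond thermal reach. On the sequence, the forecaster pictured O7 pulling H1 away as the leading motion, and it reasoned that C1 and C4 would then carry radical character and join afterwards. C1-H1 was thus expected to change before C1-C4, with the ring closure expected as a second stage on the descent behind a single saddle point. The forecaster argued that the hydrogen would have to be largely moved at the saddle point, so the transition state should be late.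

Now the path itself. Two conventions come first: barriers are counted from the minimum at the reactant end of the path; unless something else is named they are given in electronic energy, in the gas phase, at B3LYP-D3(BJ)/def2-SVP; the charges are IAO charges and the bond orders are of Wiberg's kind, in the IAO basis.

The place to look is the top of the path, where all three bonds around H1 and C1 can be read side by side. There, 69% into the stretch of the path in which the bonds change, the electronic energy at B3LYP-D3(BJ)/def2-SVP in the gas phase stands at 84.6 kcal/mol above the minimum at the reactant end of the path; C1-C4 is 1.87 Å long (bond order 0.52), O7-H1 is 1.34 Å long (0.24), C1-H1 is 1.46 Å long (0.23). On the location of the saddle point, the transition state comes at 69% of the stretch of the path in which the bonds change. The calculation yields an 84.6 kcal/mol barrier in electronic energy above the minimum at the reactant end of the path at B3LYP-D3(BJ)/def2-SVP in the gas phase. A single-point energy on the same geometry gives an 83.0 kcal/mol barrier in electronic energy above the minimum at the reactant end of the path at ωB97M-V/def2-TZVP//B3LYP-D3(BJ)/def2-SVP in the gas phase. As to the height, the blind forecast of 62.0 kcal/mol for the barrier in electronic energy above the minimum at the reactant end of the path at B3LYP-D3(BJ)/def2-SVP in the gas phase lies 22.6 kcal/mol under the calculated value.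

Where the saddle point stands among the bond changes is the next matter: the blind forecast that the transition state would be late does not hold: judged by how far the bond changes have come, the transition state is central.

Next, look at the end of the stretch and ask where H1 sits and how close C1 and C4 have come. In the computed path, 98% into the stretch of the path in which the bonds change, the electronic energy at B3LYP-D3(BJ)/def2-SVP in the gas phase stands at 44.5 kcal/mol above the minimum at the reactant end of the path; C1-C4 is 1.81 Å long (bond order 0.90), O7-H1 is 0.98 Å long (0.79), C1-H1 is 2.01 Å long (0.01).

Do the bonds change one after the other? The blind forecast that C1-H1 would change before C1-C4 along the path has the numbers leaning in its favour: they put C1-H1 ahead, though not by enough on every measure for a firm call. Concerning the number of stages, the forecast that the path would run in two stages does not hold: the path has a single stage.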